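In the reaction as drawn, `Cl[C:3]#[N+:8][N-:5]c1ccccc1.FC(F)(F)OC[C:6]#[CH:4]>>FC(F)(F)OC[c:6]1[c:3](Cl)[n:8][n:5](-c2ccccc2)[cH:4]1`, a chlorine atom sits on C3 and a phenyl ring sits on N5, with N8 standing between these two atoms. C3 is drawn with a triple bond to N8; N8 carries the formal positive charge and N5 the formal negative charge. In the second molecule, C4 bears a hydrogen atom and C6 bears a methylene group, and that methylene group is linked through an oxygen atom to a trifluoromethyl group. C6 and C4 are joined by a triple bond. The step drawn here, read from left to right, is a 1,3-dipolar cycloaddition of a nitrile imine to an alkyne.

The structure on the right holds a new five-membered ring with two adjacent nitrogen atoms. Read around that ring, the atoms run C3, N8, N5, C4 and C6, and C6 closes back onto C3. The chlorine atom stays on C3, the phenyl ring on N5, the hydrogen atom on C4 and the methylene group on C6. Two bonds form, C3-C6 and N5-C4. C3-N8 and C6-C4, both triple as drawn on the left, are ring bonds on the right. No bond of the phenyl ring or of the trifluoromethyl group is drawn as changing. The drawing leaves three matters open: the height of the barrier, the place of the transition state, and the state of the two new bonds along the way.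

As a convention, unless something else is named, an energy here is an electronic energy at B3LYP-D3(BJ)/def2-SVP in the gas phase, and a barrier is counted from the complex of the two partners. Likewise, by bond order is meant the Wiberg bond order in the IAO basis. How high is the barrier that the two partners meet on the way to the ring? The calculation gives a barrier of 8.1 kcal/mol in electronic energy above the complex of the two partners at B3LYP-D3(BJ)/def2-SVP in the gas phase, and beside it stands a barrier of 9.6 kcal/mol in electronic energy above the complex of the two partners at ωB97M-V/def2-TZVP//B3LYP-D3(BJ)/def2-SVP in the gas phase. Where does the transition state lie on the path? The transition state lies at 22% of the stretch of the path in which the bonds change. Early or late is judged here by the bond orders: on average the two forming bonds have come 13% of their way at the transition state (early under 40%, late over 60%), which makes it early; the place on the way, in per cent of the stretch, is a second measure. The path runs in one stage.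

The atoms to watch along that path are C3 and C6, and N5 and C4. What do these two pairs of atoms show near the middle of the stretch in which the bonds change? The point at 49% of the stretch of the path in which the bonds change has an electronic energy at B3LYP-D3(BJ)/def2-SVP in the gas phase of 2.6 kcal/mol below the complex of the two partners, with 2.00 Å for C3-C6 (bond order 0.59), 2.12 Å for N5-C4 (0.51). What do C3-C6 and N5-C4 show close to the far side of that stretch, and where does the energy stand there? The point at 97% of that stretch has an energy of -77.3 kcal/mol, with 1.48 Å for C3-C6 (bond order 1.20), 1.44 Å for N5-C4 (1.17). The point at 97% of that stretch is not the path's end: its energy stands 30.7 kcal/mol above the minimum at the product end of the path. The calculation gives a reaction energy of -108.0 kcal/mol in electronic energy between the minima at the two ends of the path at B3LYP-D3(BJ)/def2-SVP in the gas phase.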